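Reading off the drawing first: `CCC[C:8]#[N+:6][N-:5][C:7](C)=[CH2:1]>>CCC[C:8]1=[N:6][N:5]=[C:7](C)[CH2:1]1`. The nitrile carbon C8 carries a propyl group. Its partner at the other end of the chain, C1, is a bare methylene end with two hydrogens, doubly bonded to C7, and C7 carries a methyl group and is joined to N5. The reactant is an open chain with a formal plus charge on N6 and a formal minus charge on N5, and C8 is triply bonded to N6.

The two chain ends join: C8-C1 forms. Along the chain, C8-N6 gives up its triple bond and is drawn double in the product, C7-C1 drops to a single bond, and N5-C7 rises to a double bond. N5 and N6 lose their formal charges, and C1 is now a methylene between C7 and C8. The product is a neutral ring of five atoms, two of them adjacent nitrogens.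

32 reactions that we have computed ourselves make up a card (the numbers of one class's reactions, counted together) of this reaction's class: each is, as drawn, a 1,5-electrocyclisation of an N-vinyl nitrile imine; they all start from a nitrile imine with a prop-1-en-2-yl group on the end nitrogen and a carbon group on the nitrile carbon or an N-vinyl nitrile imine with a group on the nitrile carbon and none on the vinyl group. Electronic energies throughout, at ωB97M-V/def2-TZVP//B3LYP-D3(BJ)/def2-SVP in the gas phase; barriers are measured from the minimum at the reactant end of the path. From 13.0 kcal/mol to 14.7 kcal/mol run the middle eight tenths of the card's barriers; the median of all is 13.7 kcal/mol. For a member left out, the estimate by the others' median lies 0.6 kcal/mol from its calculated barrier on the mean; it comes within two kcal/mol for 97% of the members. Estimated from the other members alone, this reaction's barrier is 13.7 kcal/mol. This reaction's calculated barrier is 14.2 kcal/mol. Among the card's barriers this one lies inside the span that holds eight of ten. At 0.5 kcal/mol too low, the estimate's miss is about as large as the card's mean error of 0.6 kcal/mol. At the saddle point, C8-C1: between 2.40 Å and 2.42 Å in eight of ten of the card's reactions, 2.41 Å by the card's estimate, 2.40 Å in the calculation.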